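`COC(=O)[C:1](/[CH:2]=[N:8]/c1c(F)c(F)c(F)c(F)c1F)=[N+:3]=[N-:5]`

You start with four bonds, N8-N5, C2-C1, N8-C2 and N3-N5, and you read each of them off this reaction: `COC(=O)[C:1](/[CH:2]=[N:8]/c1c(F)c(F)c(F)c(F)c1F)=[N+:3]=[N-:5]>>COC(=O)[c:1]1[cH:2][n:8](-c2c(F)c(F)c(F)c(F)c2F)[n:5][n:3]1`. As drawn, from left to right, this step is a ring closure of an alpha-diazoimine to a 1,2,3-triazole.

What do you have on the left? One open-chain molecule, `COC(=O)[C:1](/[CH:2]=[N:8]/c1c(F)c(F)c(F)c(F)c1F)=[N+:3]=[N-:5]`. Walk along it from the end of the chain. N5 is the terminal nitrogen of the diazo group and carries the formal negative charge. N3 is the central nitrogen, carries the formal positive charge and is double-bonded to C1. C1 carries the methyl ester group and is joined by a single bond to C2. C2 bears one hydrogen and is double-bonded to N8, and N8 carries the pentafluorophenyl ring. That gives you a chain of five atoms, N5, N3, C1, C2 and N8, with a nitrogen at each end.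

What has to change? N8-N5 forms, and it is the one new bond as drawn. Which bond is broken outright? None. N8-C2 drops to a single bond, and so does C1-N3. C2-C1 gains double-bond character. N3-N5, drawn double in the diazo group, becomes a bond of the ring.

And the product, `COC(=O)[c:1]1[cH:2][n:8](-c2c(F)c(F)c(F)c(F)c2F)[n:5][n:3]1`? It is a neutral five-membered ring of two carbons and three adjacent nitrogens, with the formal charges gone. The ester group is on C1, the hydrogen on C2 and the pentafluorophenyl ring on N8.

Both barriers are electronic energies in the gas phase, counted from the reactant at its lowest located minimum, on geometries from B3LYP-D3(BJ)/def2-SVP. This step's barrier is 7.7 kcal/mol at B3LYP-D3(BJ)/def2-SVP and 9.0 kcal/mol at B3LYP-D3(BJ)/def2-TZVP: it moves by +1.3 kcal/mol. Its class, 64 steps computed alike, has a median of +1.0 kcal/mol for that change, with eight of ten from +0.4 kcal/mol to +1.3 kcal/mol: this step lies at the upper edge of that span. For a next step of this class computed alike: add the class's median to the barrier at B3LYP-D3(BJ)/def2-SVP and allow for 0.6 kcal/mol: so near the sum came to the barrier at B3LYP-D3(BJ)/def2-TZVP in eight of ten or more of these steps. For this step too the sum came within the allowance: 8.7 kcal/mol, 0.3 kcal/mol from its barrier at B3LYP-D3(BJ)/def2-TZVP.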